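A: Start with what the forecaster could see. It had the drawn structures, the list of bonds that change, the method and the medium. It saw nothing of the results. The reactant is `O=[C:4]1[O:3][CH2:5][C@@:8]12CO2`, a four-membered lactone ring that shares the carbon C8 with an epoxide. The products are `C=C1CO1` and `O=C=O`.

B: Which bonds are at stake?

A: Two ring bonds. C4-C8 breaks, and O3-C5 breaks. C5-C8 rises to a double bond, and C4-O3 rises to a double bond. The reacting atoms make a ring of four.

B: How did the forecaster argue from there?

A: The forecaster reasoned that both bonds would give way in a single event but unevenly. It expected the carbon-oxygen bond to stretch further, with positive character building up on C5. The carbon-carbon bond was expected to stay tighter at the saddle point.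

B: And the height of the climb?

A: The forecaster argued that C5, a bare methylene, would have nothing to steady a developing positive charge. It thought that the epoxide oxygen next to C8 would pull electrons away, and that the double bond forced onto the small ring would make the alkene costly. The forecaster concluded that both effects should push the barrier above that of a plain lactone of this ring size.

B: Where did it put the transition state along the way?

A: The forecaster pictured both bonds as partly broken with neither gone, and it expected the departing three-atom fragment to be still bent. It guessed a position between the two ends.

B: Then the geometry. What are the starting lengths?

A: The calculation gives a C4-C8 distance of 1.52 Å at the reactant end of the path and an O3-C5 distance of 1.46 Å. The saddle point shows 1.78 Å for C4-C8 and 2.17 Å for O3-C5 at the transition state, and it has a single imaginary frequency of 944i cm-1.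

B: Lengths are one yardstick. What about bond orders?

A: A convention is needed here: by bond order is meant the Wiberg bond order in the IAO basis, by charge the IAO charge, at B3LYP-D3(BJ)/def2-SVP. In those terms the bond order of O3-C5 at the transition state, 0.22, is smaller than that of C4-C8, 0.52. As for progress, C4-C8 has made 43% of its change in bond order at the transition state, while O3-C5 has made 76% of its change in bond order.

B: Does charge collect on C5?

A: The calculation gives C5 with a charge of -0.06 e at the reactant end of the path and then C5 with a charge of -0.07 e at the transition state. For the ring oxygen it gives O3 with a charge of -0.36 e at the reactant end of the path and O3 with a charge of -0.49 e at the transition state.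

B: Now the energies. On what footing?

A: For all of them, the level is ωB97M-V/def2-TZVP//B3LYP-D3(BJ)/def2-SVP in the gas phase and the energies are given in electronic energy, unless something else is named; a barrier is counted from the minimum at the reactant end of the path. The calculation gives a barrier of 53.0 kcal/mol in electronic energy above the minimum at the reactant end of the path at ωB97M-V/def2-TZVP//B3LYP-D3(BJ)/def2-SVP in the gas phase. For the whole step it gives a reaction energy of -12.6 kcal/mol in electronic energy between the minima at the two ends of the path at ωB97M-V/def2-TZVP//B3LYP-D3(BJ)/def2-SVP in the gas phase.

B: Go through the guesses one by one. The barrier?

A: On the energy, the blind forecast of 47.0 kcal/mol for the barrier in electronic energy above the minimum at the reactant end of the path at ωB97M-V/def2-TZVP//B3LYP-D3(BJ)/def2-SVP in the gas phase came out 6.0 kcal/mol too low.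

B: The carbon-carbon bond?

A: On that length, the blind forecast of 1.95 Å for C4-C8 at the transition state came out 0.17 Å too long.

B: The carbon-oxygen bond?

A: There, the forecast of 2.15 Å for O3-C5 came out 0.02 Å too short, which counts as a hit.

B: And the place of the saddle point?

A: On that item, the blind forecast that the transition state would be central holds: the transition state is central.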